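In `N[O:7][C@@H:4](N)[CH2:6][OH:1]>>N[O:7][CH2:6][C@@H:4](N)[OH:1]`, the bonds C4-O1 and C6-O7 form and the bonds C4-O7 and C6-O1 break. The bonds that change in this step: two carbon-oxygen bonds form and two carbon-oxygen bonds break; the members of its class, steps that start from one molecule, drawn from two public data sets and recomputed here, share this pattern. Membership goes by the changing bonds and by which of them share an atom, not by what else the molecule bears; the largest member has 9 non-hydrogen atoms.

The reactant `N[O:7][C@@H:4](N)[CH2:6][OH:1]` is built on a two-carbon chain, and every bond in its drawing is a single bond and every atom is formally neutral. C4 carries four different substituents: a hydrogen, an amino group, the neighbouring carbon C6 and the oxygen O7. O7 is the oxygen of an aminooxy group, bonded to C4 on one side and on the other to a nitrogen that bears two hydrogens. C6 is a methylene carbon with two hydrogens, and its fourth bond goes to O1, the oxygen of a hydroxyl group. C4 thus stands between an oxygen and a nitrogen, while C6 has one oxygen and one carbon as its heavy neighbours. The reacting atoms are the two carbons C4 and C6 and the two oxygens O1 and O7, and at the saddle point they form a ring of four atoms. In the product `N[O:7][CH2:6][C@@H:4](N)[OH:1]`, C4 bears the hydroxyl group through O1 beside its amino group, and C6 bears the aminooxy group through O7.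

Geometries from B3LYP-D3(BJ)/def2-SVP; on them electronic energies in the gas phase, barriers from the minimum at the reactant end of the path. This step's barrier is 80.5 kcal/mol at M06-2X/def2-TZVP and 75.9 kcal/mol at ωB97M-V/def2-TZVP: it moves by -4.6 kcal/mol. The class's own record, 127 steps computed alike: a median move of -5.4 kcal/mol, eight of ten from -6.3 kcal/mol to -3.8 kcal/mol: this step lies inside that span. For a next step computed alike expect the barrier at ωB97M-V/def2-TZVP within 1.6 kcal/mol of its barrier at M06-2X/def2-TZVP plus the class's median: it held in eight of ten or more of these steps. This step's own barriers, 80.5 kcal/mol at M06-2X/def2-TZVP and 75.9 kcal/mol at ωB97M-V/def2-TZVP, differ by 4.6 kcal/mol; the class's median added gives a sum of 75.1 kcal/mol, 0.8 kcal/mol away: within the allowance. This step belongs to the 127 steps counted.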